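What has to be known before anything else is what the drawing asks for: `C/[N:8]=[CH:4]\[CH2:5][C:7](C)=O>>C[N:8]([C:7](C)=O)[CH:4]=[CH2:5]`. The forecaster reasoned at first sight that an acetyl group would shift from carbon to nitrogen across a chain of three atoms. As drawn, C7 carries a methyl group and the carbonyl oxygen and is bonded to C5, and N8 carries a methyl group and a double bond to C4. C7-N8 forms and C5-C7 breaks, while C5-C4 rises to a double bond and C4-N8 drops to a single bond.

What might such a shift cost? The forecaster pictured the nitrogen lone pair reaching the carbonyl carbon C7 through a compact ring of C4, C5, C7 and N8. It reasoned that a concerted shift through so tight a ring would be costly. The forecaster argued that the product should be favoured, with the nitrogen lone pair shared between the acetyl group and the new carbon-carbon double bond. It concluded that a favourable step with a costly ring should have its transition state near the middle of the path. Both partial bonds should be stretched to similar lengths, and the forecaster expected C5-C7 to be somewhat the longer because the carbon-carbon bond would be longer to begin with.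

How high is the climb? A reference has to be fixed before that can be answered: barriers are counted from the minimum at the reactant end of the path; unless something else is named they are given in electronic energy, in the gas phase, at ωB97M-V/def2-TZVP//B3LYP-D3(BJ)/def2-SVP. With the saddle point and the minima on both sides kept as optimised at B3LYP-D3(BJ)/def2-SVP, the barrier in electronic energy above the minimum at the reactant end of the path in the gas phase comes to 63.8 kcal/mol at B3LYP-D3(BJ)/def2-SVP, 64.7 kcal/mol at M06-2X/def2-TZVP and 66.3 kcal/mol at ωB97M-V/def2-TZVP. The blind forecast of 39.0 kcal/mol for the barrier in electronic energy above the minimum at the reactant end of the path at ωB97M-V/def2-TZVP//B3LYP-D3(BJ)/def2-SVP in the gas phase came out 27.3 kcal/mol too low.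

What does the step yield at the end of the path? The calculation arrives at a reaction energy of -9.5 kcal/mol in electronic energy between the minima at the two ends of the path at ωB97M-V/def2-TZVP//B3LYP-D3(BJ)/def2-SVP in the gas phase.

Now the geometry, where a stretched length needs its starting value beside it. The bond being broken begins with C5-C7 measuring 1.53 Å at the reactant end of the path. The optimised transition state has C5-C7 measuring 2.25 Å at the transition state. The forecast of 2.05 Å for C5-C7 came out 0.20 Å too short.

And the bond being made? Its final value comes from the product end: C7-N8 measuring 1.39 Å at the product end of the path. The transition state holds C7-N8 measuring 2.15 Å at the transition state. The forecast of 1.95 Å for C7-N8 came out 0.20 Å too short.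

Lengths leave open how far each bond has come, and that takes a second measure. Here by bond order is meant the Wiberg bond order in the IAO basis, by charge the IAO charge, at B3LYP-D3(BJ)/def2-SVP. What happens to the charges on the atoms involved? N8 carries -0.24 e on N8 at the reactant end of the path and then -0.38 e on N8 at the transition state. C5 has -0.33 e on C5 at the reactant end of the path and then -0.39 e on C5 at the transition state. C7 has 0.39 e on C7 at the reactant end of the path and then 0.44 e on C7 at the transition state.

What of the bonds themselves? The pair that carries the acetyl group across shows C7-N8 with a bond order of 0.29 beside C5-C7 with a bond order of 0.30. The pair in the chain shows C5-C4 with a bond order of 1.34 beside C4-N8 with a bond order of 1.28. How far has each of the first pair come? C7-N8 stands at 23% of its change in bond order, and C5-C7 stands at 70% of its change in bond order. At the transition state, C5-C7 is further along than C7-N8. The two forming and breaking bonds have made 47% of their change in bond order on average at the transition state, with a synchronicity of 0.50 at the transition state. Along the path the bonds change in one stage.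

One question remains: where on the path does the transition state stand? The blind forecast that the transition state would be central holds: the saddle point is central.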